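Note to self on this one. The forecaster saw no number of the calculation. What it could see was the structures, the bonds that change, the level, the medium and what was asked. The reaction as drawn is `C[N+:6](=[CH2:2])[CH2-:7].O=[N+]([O-])c1ccc(C[C:8]#[CH:1])cc1>>C[N:6]1[CH2:2][CH:1]=[C:8](Cc2ccc([N+](=O)[O-])cc2)[CH2:7]1`.

As drawn, from left to right, this step is a 1,3-dipolar cycloaddition of an azomethine ylide to an alkyne.

Partner A is `[CH2:2]=[N+:6]([CH2-:7])C`, which bears C2, N6 and C7, and partner B is `[CH:1]#[C:8]Cc1ccc([N+](=O)[O-])cc1`, which bears C1 and C8. Reading the drawing: N6 carries a methyl group and stands between two methylene ends, C2 and C7. C1 is the terminal carbon of the triple bond and still bears its hydrogen. C8 is the internal carbon, and it carries a methylene group that links it to a benzene ring with a nitro group in the para position. Two bonds form, C2-C1 and C7-C8. C2-N6 drops to a single bond. In the product C1 and C8 are joined by a double bond, and N6 sits in a five-membered ring with C2, C1, C8 and C7.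

Now the forecast, starting with the barrier. The forecaster judged partner A to be a very reactive dipole with a high-lying frontier orbital. It expected the benzylic methylene to insulate the triple bond from the nitrophenyl group. The forecaster concluded that partner B would be an essentially unactivated dipolarophile. It reasoned that the cost should come mainly from the entropy of bringing two molecules together and from bending the linear alkyne toward its product shape.

For the geometry, the forecaster reasoned that C2 and C7 were equivalent by symmetry and that any difference would have to come from the alkyne side. It expected C1 to be the less hindered and slightly more electrophilic end, so C2-C1 should be the shorter forming bond at the transition state. The forecaster pictured C7-C8 lagging because C8 carries the benzyl group. As for position along the path, it argued that a strongly exergonic step with so reactive a dipole should pass through an early transition state.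

On to the calculation. The path runs in one stage, and the saddle point has a single imaginary frequency of 274i cm-1.

Here the level is ωB97M-V/def2-TZVP//B3LYP-D3(BJ)/def2-SVP in the gas phase, energies are told in free energy (low modes after Grimme, 1 atm) and a barrier is measured from the separated molecules, save where something else is named. The climb to the saddle point comes out as a 13.1 kcal/mol barrier in free energy (low modes after Grimme, 1 atm) above the separated molecules at ωB97M-V/def2-TZVP//B3LYP-D3(BJ)/def2-SVP in the gas phase. The blind forecast of 16.0 kcal/mol for the barrier in free energy (low modes after Grimme, 1 atm) above the separated molecules at ωB97M-V/def2-TZVP//B3LYP-D3(BJ)/def2-SVP in the gas phase was 2.9 kcal/mol too high. The whole step comes to a -68.5 kcal/mol reaction energy in free energy (low modes after Grimme, 1 atm) between the separate, relaxed molecules of the two sides at ωB97M-V/def2-TZVP//B3LYP-D3(BJ)/def2-SVP in the gas phase.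

Next, the geometry of the saddle point, beginning with the bond to the terminal carbon. The optimised structure has C2-C1 measuring 2.54 Å at the transition state. The forecast of 2.25 Å for C2-C1 was 0.29 Å too short. The bond to the internal carbon comes next, with C7-C8 measuring 2.52 Å. The forecast of 2.36 Å for C7-C8 was 0.16 Å too short. Side by side, C2-C1 at the transition state, 2.54 Å, and C7-C8, 2.52 Å, are about the same. For scale, the path ends with C2-C1 measuring 1.50 Å at the product end of the path and C7-C8 measuring 1.51 Å.

Then the electrons. Bond orders are Wiberg bond orders in the IAO basis and charges are IAO charges, at B3LYP-D3(BJ)/def2-SVP. Partner A has given up 0.13 e of charge at the transition state, and partner B has taken up 0.13 e of charge at the transition state. The methylene end C2 shows a charge of -0.38 e on C2 at the reactant end of the path and a charge of -0.31 e on C2 at the transition state. Its twin C7 shows a charge of -0.38 e on C7 at the reactant end of the path and a charge of -0.32 e on C7 at the transition state.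

The motion over the saddle point deserves a line too: C2-C1 makes up 49% of the stretching of the two forming bonds in the imaginary mode, and C7-C8 makes up 51% of the stretching of the two forming bonds in the imaginary mode.

Bond orders come last. The forming bonds stand at a bond order of 0.20 for C2-C1 at the transition state and a bond order of 0.19 for C7-C8. The bonds present from the start have a bond order of 1.36 for C2-N6, a bond order of 2.66 for C1-C8 and a bond order of 1.35 for N6-C7. In terms of progress, the two forming bonds have made 17% of their change in bond order on average. C2-C1 and C7-C8 are about equally far along at the transition state. That leaves the place of the saddle point along the path: the blind forecast that the transition state would be early holds: the transition state is early.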